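A: The forecaster saw the structures, the bonds that change, the level and the medium, and it saw no number of the calculation. The step as drawn is `C1CCC([C:9](/[CH:7]=[CH:1]\[CH3:5])=[O:3])C1>>C1CCC(/[C:9](=[CH:7]/[CH:1]=[CH2:5])[OH:3])C1`.

B: What can be read off the drawing?

A: H5 leaves the methyl carbon C5 and ends on the carbonyl oxygen O3. H5-C5 breaks and H5-O3 forms. C5-C1 rises to a double bond and C1-C7 drops to a single bond. C7-C9 rises to a double bond and C9-O3 drops to a single bond. A cyclopentyl group stands on C9 throughout.

B: And the class of the step?

A: The step drawn here, read from left to right, is a [1,5] sigmatropic shift of hydrogen from a methyl group, cis to the carbonyl group, to the oxygen of an enone or enal, giving a dienol.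

B: What did the forecaster make of the barrier?

A: The forecaster reasoned that the carbon-hydrogen bond would be largely broken with the new oxygen-hydrogen bond only partly formed. It assumed that the ring of reacting atoms would be bent and poorly aligned. The cyclopentyl group was expected to do little.

B: And the energy of the step?

A: The forecaster argued that the dienol would be less stable than the ketone since a carbon-oxygen double bond would give way to a carbon-carbon double bond. It concluded that an uphill step would raise the barrier above that of a thermoneutral step of the same type.

B: Where would the hydrogen stand at the top?

A: It should stand between C5 and O3, somewhat closer to oxygen. The forecaster concluded that the uphill energy and the advanced oxygen contact would make the transition state late.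

B: Now the calculation. Where does the dienol stand against the ketone?

A: The level is B3LYP-D3(BJ)/def2-TZVP//B3LYP-D3(BJ)/def2-SVP in the gas phase, the energies are given in electronic energy and a barrier is counted from the reactant at its lowest located minimum, unless something else is named. The calculation gives a reaction energy that comes to 9.4 kcal/mol in electronic energy between the reactant and the product, each at its lowest located minimum at B3LYP-D3(BJ)/def2-TZVP//B3LYP-D3(BJ)/def2-SVP in the gas phase.

B: Does the medium move the barrier?

A: At B3LYP-D3(BJ)/def2-SVP, in electronic energy, the SMD (solvation model based on density) continuum model of acetonitrile in place of the gas phase moves the barrier, counted from the reactant at its lowest located minimum, by 0.5 kcal/mol: the two values count as about the same. For the other solvent, at B3LYP-D3(BJ)/def2-SVP, in electronic energy, the SMD (solvation model based on density) continuum model of toluene in place of the gas phase moves the barrier, counted from the reactant at its lowest located minimum, by 0.2 kcal/mol: the two values count as about the same.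

B: And how high is the barrier across the levels?

A: The barrier in electronic energy above the reactant at its lowest located minimum in the gas phase, always with the saddle point and the minima on both sides as optimised at B3LYP-D3(BJ)/def2-SVP, comes to 30.1 kcal/mol at B3LYP-D3(BJ)/def2-SVP, 34.3 kcal/mol at B3LYP/6-31G(d), 32.0 kcal/mol at ωB97X-D/def2-SVP, 32.2 kcal/mol at ωB97X-D/def2-TZVP and 30.4 kcal/mol at B3LYP-D3(BJ)/def2-TZVP. The blind forecast of 39.0 kcal/mol for the barrier in electronic energy above the reactant at its lowest located minimum at B3LYP-D3(BJ)/def2-TZVP//B3LYP-D3(BJ)/def2-SVP in the gas phase turned out 8.6 kcal/mol too high.

B: What does the geometry of the saddle point look like?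

A: The path starts with H5-C5 measuring 1.10 Å at the reactant end of the path. The saddle point then has H5-C5 measuring 1.39 Å at the transition state. The forecast of 1.40 Å for H5-C5 turned out 0.01 Å too long, which counts as a hit. On the oxygen side the optimised structure has H5-O3 measuring 1.25 Å. The forecast of 1.25 Å for H5-O3 turned out exactly right, which counts as a hit. The path closes with H5-O3 measuring 0.97 Å at the product end of the path.

B: Which motion carries the hydrogen across?

A: The saddle point has a single imaginary frequency of 1769i cm-1. H5-O3 makes up 55% of the stretching of the two forming and breaking bonds in the imaginary mode, and H5-C5 makes up 45% of the stretching of the two forming and breaking bonds in the imaginary mode.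

B: What do the atoms and bonds look like electronically?

A: Bond orders are Wiberg bond orders in the IAO basis and charges are IAO charges, at B3LYP-D3(BJ)/def2-SVP. H5 carries a charge of 0.16 e on H5 at the reactant end of the path and a charge of 0.27 e on H5 at the transition state. C5 carries a charge of -0.39 e on C5 at the reactant end of the path and a charge of -0.46 e on C5 at the transition state. The transferring hydrogen has a bond order of 0.42 for H5-O3 and a bond order of 0.43 for H5-C5. The carbon chain has a bond order of 1.39 for C5-C1 and a bond order of 1.44 for C1-C7. Toward the oxygen stand a bond order of 1.34 for C7-C9 and a bond order of 1.42 for C9-O3.

B: How far has each bond come at the top?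

A: Along the path the bonds change in one stage. H5-O3 has covered 51% of the way to its product bond order at the transition state, and H5-C5 has covered 55% of the way to its product bond order. On average the two forming and breaking bonds stand at 53% of their change in bond order. The blind forecast that the transition state would be late does not hold: this is a central transition state.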